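`C[Si](C)(C)[C@H:4]1[CH:3]=[CH:5][O:8]1>>C[Si](C)(C)/[CH:4]=[CH:3]/[CH:5]=[O:8]`

`CO[C@@H:4]1[CH:3]=[CH:5][O:8]1>>CO/[CH:4]=[CH:3]/[CH:5]=[O:8]`

Taken from left to right as drawn, the one reaction is a four-electron ring opening of a 2H-oxete and so is the other.

The single change between the two structures is the group on C4: a trimethylsilyl group in the trimethylsilyl member, a methoxy group in the methoxy member. Each left-hand side is a four-membered ring with one oxygen in it. In both members that ring runs C4, C3, C5, O8 and back to C4, with a double bond between C3 and C5. Each right-hand side is an open chain, C4, C3, C5, O8, ending in an aldehyde. O8-C4 breaks, and the ring is gone. C3-C4 rises to a double bond, O8-C5 rises to a double bond, and C5-C3 drops to a single bond. On the left-hand side the changed group stands on C4, the ring carbon bonded to O8. On the right-hand side it stands on C4 as well, now one end of the new carbon-carbon double bond, with C3 between it and the aldehyde carbon C5.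

Neither the kind of energy nor the level changes: each number is an electronic reaction energy at B3LYP-D3(BJ)/def2-SVP; structures are not part of the comparison: reactants and products are the gas-phase ones in both media; one definition serves both members: right-hand side less left-hand side, taken between the reactant and the product, each at its lowest located minimum; two reaction energies within 1.0 kcal/mol of each other are too close to call; otherwise the more negative one is named as the lower.

The trimethylsilyl member's reaction energy in the gas phase amounts to -30.5 kcal/mol, the methoxy member's to -32.2 kcal/mol, so that the methoxy member lies 1.7 kcal/mol lower.

The reaction energies in a conductor-like polarizable continuum model of acetonitrile are -31.9 kcal/mol (the trimethylsilyl member) and -34.9 kcal/mol (the methoxy member): the methoxy member is lower in reaction energy by 3.0 kcal/mol.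

Subtracting the trimethylsilyl member's reaction energy from the methoxy member's gives the energy of a formal exchange: the methoxy member's reaction forwards, the trimethylsilyl member's backwards.

Putting the conductor-like model of acetonitrile in place of the gas phase shifts the trimethylsilyl member's reaction energy by -1.4 kcal/mol and the methoxy member's by -2.7 kcal/mol; the difference reads -1.7 kcal/mol in the gas phase and -3.0 kcal/mol in the conductor-like model of acetonitrile and so changes by 1.3 kcal/mol.

For 368 pairs from 264 reactions of the class, 0.6 kcal/mol is the median size of a difference's change, 1.0 kcal/mol that of a reaction energy's shift; in eight pairs out of ten the change is 1.1 kcal/mol or less; of 303 pairs with a lower member in the gas phase, that member is still the lower in the conductor-like model of acetonitrile in 289, the other one in none, and the call is too close in 14; that count includes this pair.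

Looking ahead to the next pair of this class, the difference in the gas phase serves as the estimate in the conductor-like model of acetonitrile, to within 1.1 kcal/mol eight times out of ten; the lower member stays the lower in 289 of 303 pairs that can be ranked; one reaction energy alone shifts by 1.0 kcal/mol in the median, more than the 0.6 kcal/mol of a difference but short of double; the accuracy of the continuum model is not what these counts test.

This pair's own difference changes by 1.3 kcal/mol between the two settings, outside the rule's 1.1 kcal/mol; and the methoxy member keeps the lower reaction energy from the gas phase to the conductor-like model of acetonitrile.

How often such an estimate holds was counted on some computed cases of the class; for further cases it may hold less often.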